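Reaction in front of me: `C/[N+:3]([O-:5])=[CH:2]/c1ccccc1F.N#CC[C:1]#[CH:4]>>C[N:3]1[O:5][C:1](CC#N)=[CH:4][C@H:2]1c1ccccc1F`. C2 carries a hydrogen and the ortho-fluorophenyl ring, and it is double-bonded to N3. N3 carries a methyl group and O5, with a formal positive charge on N3 and a negative one on O5. On the other partner, C4 is the terminal alkyne carbon with its hydrogen, and C1 carries the cyanomethyl group. As drawn, from left to right, this step is a 1,3-dipolar cycloaddition of a nitrone to an alkyne. Two bonds form, C2-C4 and O5-C1, while C2-N3 drops to a single bond and C1-C4 drops from a triple to a double bond. The product `CN1OC(CC#N)=C[C@H]1c1ccccc1F` has a five-membered ring.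

What would the structures alone suggest? The forecaster reasoned that the ortho-fluorophenyl group on C2 would add to the barrier. It expected only mild help from the cyanomethyl group on C1, and it reasoned that one methylene would keep that group out of conjugation. The forecaster reasoned that bending the linear alkyne would cost distortion and push the barrier up. The forecaster reasoned that two new sigma bonds replacing two pi bonds would make the step downhill. It expected the lost conjugation between nitrone and aryl ring to offset part of this.

Time for numbers. Unless something else is named, barriers are counted from the separated molecules and given in electronic energy, in the gas phase, at ωB97M-V/def2-TZVP//B3LYP-D3(BJ)/def2-SVP. The calculation finds a barrier that comes to 11.8 kcal/mol in electronic energy above the separated molecules at ωB97M-V/def2-TZVP//B3LYP-D3(BJ)/def2-SVP in the gas phase. On the height of the climb, the blind forecast of 15.5 kcal/mol for the barrier in electronic energy above the separated molecules at ωB97M-V/def2-TZVP//B3LYP-D3(BJ)/def2-SVP in the gas phase came out 3.7 kcal/mol too high.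

Now move the zero. Starting from the complex that the two partners form, the saddle point stands at a barrier that comes to 21.4 kcal/mol in electronic energy above the complex of the two partners at ωB97M-V/def2-TZVP//B3LYP-D3(BJ)/def2-SVP in the gas phase. How far apart do the two zeros lie? Counted from the complex of the two partners the barrier in electronic energy at B3LYP-D3(BJ)/def2-SVP in the gas phase is 12.2 kcal/mol higher than counted from the separated molecules. The depth of the complex is no sharp number here: in a double-zeta basis close partners borrow each other's basis functions, and that lowers both the complex and the transition state by a few kcal/mol against the separated molecules.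

Next question: what happens when the geometries stay and the method changes? Keeping the structures of the saddle point and of the minima on both sides as B3LYP-D3(BJ)/def2-SVP gave them, the barrier in electronic energy above the separated molecules in the gas phase is 8.1 kcal/mol at B3LYP-D3(BJ)/def2-SVP, 7.4 kcal/mol at B3LYP-D3(BJ)/6-31G(d), 9.2 kcal/mol at M06-2X/6-31G(d), 13.5 kcal/mol at ωB97X-D/6-311+G(d,p) and 11.8 kcal/mol at ωB97M-V/def2-TZVP. Shift by shift, from B3LYP-D3(BJ)/def2-SVP to B3LYP-D3(BJ)/6-31G(d)//B3LYP-D3(BJ)/def2-SVP the barrier, counted from the separated molecules, moves by 0.7 kcal/mol: the two values count as about the same; both barriers are in electronic energy in the gas phase. Then, from B3LYP-D3(BJ)/def2-SVP to M06-2X/6-31G(d)//B3LYP-D3(BJ)/def2-SVP the barrier, counted from the separated molecules, rises by 1.1 kcal/mol; both barriers are in electronic energy in the gas phase. Third of the set, from B3LYP-D3(BJ)/def2-SVP to ωB97X-D/6-311+G(d,p)//B3LYP-D3(BJ)/def2-SVP the barrier, counted from the separated molecules, rises by 5.4 kcal/mol; both barriers are in electronic energy in the gas phase.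

Continuum solvent comes last, two models for each of two solvents. Going from the gas phase to a conductor-like polarizable continuum model of toluene at B3LYP-D3(BJ)/def2-SVP, in electronic energy, raises the barrier, counted from the separated molecules, by 2.2 kcal/mol, and going from the gas phase to the SMD (solvation model based on density) continuum model of toluene at B3LYP-D3(BJ)/def2-SVP, in electronic energy, raises the barrier, counted from the separated molecules, by 2.4 kcal/mol. Going from the gas phase to a conductor-like polarizable continuum model of acetonitrile at B3LYP-D3(BJ)/def2-SVP, in electronic energy, raises the barrier, counted from the separated molecules, by 4.1 kcal/mol, and going from the gas phase to the SMD (solvation model based on density) continuum model of acetonitrile at B3LYP-D3(BJ)/def2-SVP, in electronic energy, raises the barrier, counted from the separated molecules, by 3.8 kcal/mol.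

Now where the step leads. The path ends with a reaction energy of -41.0 kcal/mol in electronic energy between the minima at the two ends of the path at ωB97M-V/def2-TZVP//B3LYP-D3(BJ)/def2-SVP in the gas phase. The geometry's own method has a reaction energy of -34.8 kcal/mol in electronic energy between the minima at the two ends of the path at B3LYP-D3(BJ)/def2-SVP in the gas phase. The relaxed molecules give a reaction energy of -51.1 kcal/mol in electronic energy between the separate, relaxed molecules of the two sides at ωB97M-V/def2-TZVP//B3LYP-D3(BJ)/def2-SVP in the gas phase. On the overall energy, the blind forecast of -38.0 kcal/mol for the reaction energy in electronic energy between the separate, relaxed molecules of the two sides at ωB97M-V/def2-TZVP//B3LYP-D3(BJ)/def2-SVP in the gas phase came out 13.1 kcal/mol too high.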